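I start with the drawing: `FC(F)(F)/[CH:7]=[CH:2]/[CH:5]=[CH2:8].C/[CH:1]=[CH:4]/C=O>>C[C@H:1]1[C@@H:7](C(F)(F)F)[CH:2]=[CH:5][CH2:8][C@@H:4]1C=O`. A trifluoromethyl group sits on C7, at one end of the diene. C8 is the bare methylene end. On the other molecule a methyl group sits on C1 and a formyl group on C4. C7 is joined to C1 and C8 to C4, so a six-membered ring closes. Two bonds form, C8-C4 and C7-C1. C5-C2 rises to a double bond. C8-C5 drops to a single bond. C2-C7 drops to a single bond. C4-C1 drops to a single bond. The step drawn here, read from left to right, is a Diels-Alder reaction. The transition state I take is exo, with the formyl group s-cis to the reacting C4-C1 double bond.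

The forecaster reasoned that the trifluoromethyl group would make the diene a reluctant electron donor. It reasoned that the aldehyde would leave the other molecule electron-poor as well. The forecaster expected weak donor-acceptor stabilization of the forming ring from that pairing. The barrier should then sit above that of the unsubstituted pair. Two substituents on adjacent ring carbons should add to it. The methyl group should slow attack at C1. The forecaster reasoned that trading three pi bonds for two sigma bonds and one new pi bond would release much energy. Lost conjugation in the diene and at the carbonyl should trim that release somewhat. The neighbouring methyl and trifluoromethyl groups should trim it a little further.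

Before any energy I fix the convention: the level is ωB97M-V/def2-TZVP//B3LYP-D3(BJ)/def2-SVP in the gas phase, the energies are given in electronic energy and a barrier is counted from the separated molecules, unless something else is named. For the bare electronic energy the calculation finds a 19.4 kcal/mol barrier at ωB97M-V/def2-TZVP//B3LYP-D3(BJ)/def2-SVP in the gas phase, in electronic energy, above the separated molecules. The blind forecast of 27.0 kcal/mol for the barrier in electronic energy above the separated molecules at ωB97M-V/def2-TZVP//B3LYP-D3(BJ)/def2-SVP in the gas phase proved 7.6 kcal/mol too high.

I go on to zero-point energy, and I get a 21.5 kcal/mol barrier at ωB97M-V/def2-TZVP//B3LYP-D3(BJ)/def2-SVP in the gas phase, in electronic energy with zero-point energy, above the separated molecules. Enthalpy comes next, with a 20.5 kcal/mol barrier at ωB97M-V/def2-TZVP//B3LYP-D3(BJ)/def2-SVP in the gas phase, in enthalpy, above the separated molecules. Harmonic free energy brings a 35.5 kcal/mol barrier at ωB97M-V/def2-TZVP//B3LYP-D3(BJ)/def2-SVP in the gas phase, in free energy (harmonic, 1 atm), above the separated molecules. With the low modes after Grimme I have a 35.9 kcal/mol barrier at ωB97M-V/def2-TZVP//B3LYP-D3(BJ)/def2-SVP in the gas phase, in free energy (low modes after Grimme, 1 atm), above the separated molecules. The standard state of a free energy for dissolved species is a fixed molar concentration to which every species is referred. On that footing I have a 33.6 kcal/mol barrier at ωB97M-V/def2-TZVP//B3LYP-D3(BJ)/def2-SVP in the gas phase, in free energy (harmonic, 1 M), above the separated molecules.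

Now I keep the geometries and change the level. The barrier in electronic energy above the separated molecules in the gas phase, always with the saddle point and the minima on both sides as optimised at B3LYP-D3(BJ)/def2-SVP, comes to 11.7 kcal/mol at B3LYP-D3(BJ)/def2-SVP, 13.4 kcal/mol at M06-2X/6-31G(d), 19.2 kcal/mol at ωB97X-D/6-311+G(d,p), 21.1 kcal/mol at ωB97X-D/def2-TZVP and 19.4 kcal/mol at ωB97M-V/def2-TZVP. I take one shift on its own. From B3LYP-D3(BJ)/def2-SVP to ωB97X-D/def2-TZVP//B3LYP-D3(BJ)/def2-SVP the barrier, counted from the separated molecules, rises by 9.4 kcal/mol; both barriers are in electronic energy in the gas phase.

Continuum solvent comes last. At B3LYP-D3(BJ)/def2-SVP, in electronic energy, the SMD (solvation model based on density) continuum model of acetonitrile in place of the gas phase raises the barrier, counted from the separated molecules, by 1.9 kcal/mol.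

Now where the step leads. The path gives a -41.8 kcal/mol reaction energy at ωB97M-V/def2-TZVP//B3LYP-D3(BJ)/def2-SVP in the gas phase, in electronic energy, between the minima at the two ends of the path. The blind forecast of -36.0 kcal/mol for the reaction energy in electronic energy between the separate, relaxed molecules of the two sides at ωB97M-V/def2-TZVP//B3LYP-D3(BJ)/def2-SVP in the gas phase proved 7.0 kcal/mol too high.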